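`O=[C:5]1[CH2:3][C@@H:8](C2CC2)[CH2:6]1`

Which bonds between C3, C5, C6 and C8 have to be made and broken in `O=[C:5]1[CH2:3][C@@H:8](C2CC2)[CH2:6]1>>O=[C:5]=[CH2:3].C1CC1[CH:8]=[CH2:6]`?

As drawn, from left to right, this step is a [2+2] cycloreversion of a cyclobutanone to a ketene and an alkene.

What is the starting molecule? The reactant `O=[C:5]1[CH2:3][CH:8](C2CC2)[CH2:6]1` is a single molecule built on a four-membered carbon ring, which runs from C5 to C3, on to C8, on to C6 and back to C5. C5 is the carbonyl carbon: it carries a doubly bonded oxygen and has C3 and C6 as its ring neighbours. C3 and C6 are methylene carbons, each with two hydrogens. C8 stands across the ring from C5 and bears one hydrogen and a cyclopropyl group, a three-membered carbon ring joined to C8 by a single bond.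

Which bonds are lost? Two bonds break: C3-C8 and C6-C5. They are opposite edges of the four-membered ring, and each of the four ring atoms parts from one ring neighbour.

Is anything made between atoms that were apart? No bond forms in that sense. The two remaining ring edges, C3-C5 and C8-C6, stay in place and change their order.

What is new in the products? The four-membered ring is gone, and one molecule has become two. C3-C5 rises to a double bond in the ketene `[CH2:3]=[C:5]=O`, where C5 bears the oxygen and C3 bears two hydrogens. C8-C6 rises to a double bond in the alkene `[CH2:6]=[CH:8]C1CC1`, where C8 bears one hydrogen and the cyclopropyl group, and C6 is a methylene end. The bonds of the three-membered ring take no part in the change as drawn.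

B3LYP-D3(BJ)/def2-SVP, gas phase, for energies, geometries and harmonic frequencies alike; in this class one molecule passes through the saddle point, and both barriers count from the reactant at its lowest located minimum. The energy that vibrations keep at absolute zero, the zero-point energy, differs between starting point and saddle point: that difference is added. This reaction's barrier: 44.3 kcal/mol in electronic energy, 42.3 kcal/mol with zero-point energy; the correction is -2.0 kcal/mol. 44 reactions of the class are counted: their median correction is -2.2 kcal/mol, and four of five run from -2.6 kcal/mol to -2.0 kcal/mol. What to try on a further reaction of the class: take off 2.2 kcal/mol, allow a margin of 0.4 kcal/mol; at least four cases in five stayed inside that. 44.3 kcal/mol less 2.2 kcal/mol leaves 42.1 kcal/mol; computed: 42.3 kcal/mol; the gap, 0.2 kcal/mol, lies inside the margin.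

How often such an estimate holds was counted on some computed cases of the class; for further cases it may hold less often.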